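`C[C:4]1=[C:7](c2ccccc2Cl)[N:5](C)[C:2](=[O:3])[C:6]1=O`

You start with two bonds, N5-C2 and C2-C6, in the reaction in front of you: `C[C:4]1=[C:7](c2ccccc2Cl)[N:5](C)[C:2](=[O:3])[C:6]1=O>>C[C:4](/[C:7](c1ccccc1Cl)=[N:5]/C)=[C:6]=O.[C-:2]#[O+:3]`. The step drawn here, read from left to right, is a loss of carbon monoxide from a pyrrole-2,3-dione to an imidoylketene.

What does the reactant look like? In `C[C:4]1=[C:7](c2ccccc2Cl)[N:5](C)[C:2](=[O:3])[C:6]1=O` you have a five-membered ring of C2, C6, C4, C7 and N5. N5 carries a methyl group, and C2 and C6 are neighbouring carbonyl carbons: C2 holds O3, and C6 holds an oxygen of its own. C4 carries a methyl group as well. C7 carries the chlorophenyl group, with the chlorine on the aryl carbon next to the point of attachment. C4 and C7 share the one carbon-carbon double bond of the five-membered ring.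

Which bonds have to go? N5-C2 breaks and C2-C6 breaks, and those two are the only bonds lost. Is any bond made between atoms that were apart? None is; the remaining changes are all changes of bond order between atoms already joined.

What becomes of the atoms left behind? N5-C7 rises to a double bond, and N5 is now an imine nitrogen bearing its methyl group. C6-C4 rises to a double bond and C4-C7 drops to a single bond, which leaves C6 as a ketene carbon bearing only C4 and its oxygen. C2-O3 rises to a triple bond, and C2 now bears O3 alone. You are left with two molecules, the open-chain `C/N=C(/C(C)=C=O)c1ccccc1Cl` and carbon monoxide, `[C-]#[O+]`.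

The geometries come from B3LYP-D3(BJ)/def2-SVP; the barriers, electronic energies in the gas phase, count from the reactant at its lowest located minimum. This step's barrier reads 49.5 kcal/mol at B3LYP-D3(BJ)/def2-SVP and 44.6 kcal/mol at B3LYP-D3(BJ)/def2-TZVP, a move by -4.9 kcal/mol. For that change the class's median is -4.9 kcal/mol over 84 steps computed alike; eight of ten lie between -5.8 kcal/mol and -4.6 kcal/mol; this step lies inside that span. What to allow for on a next step of this class computed alike: 0.9 kcal/mol around the barrier at B3LYP-D3(BJ)/def2-SVP with the class's median added, as in eight of ten or more of these steps. Held against this step: the sum, 44.6 kcal/mol, lies 0.0 kcal/mol from the barrier at B3LYP-D3(BJ)/def2-TZVP, 44.6 kcal/mol: inside the allowance.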